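`C[CH:7]=[N+:5]=[N-:4].C/[CH:6]=[N:2]/C`

Which bonds change in this step, and what sits at the atoms that react?

A methyl group sits on each of C7, C6 and N2 in the step as drawn: `C[CH:7]=[N+:5]=[N-:4].C/[CH:6]=[N:2]/C>>C[C@@H:7]1[N:5]=[N:4][N:2](C)[C@@H:6]1C`. The step drawn here, read from left to right, is a 1,3-dipolar cycloaddition of a diazo compound to an imine. Take the diazo compound first. C7 carries its methyl group and one hydrogen, and it is doubly bonded to N5, which bears the formal positive charge; N4, at the end of the chain, bears the formal negative charge. In the imine, C6 carries its methyl group and one hydrogen, and its double bond runs to N2, which holds the other methyl group. Two bonds form: C7-C6 joins the two carbons and N4-N2 joins the two nitrogens. C7-N5 drops to a single bond, and C6-N2 drops to a single bond. The product has a ring of five atoms, C7, N5, N4, N2 and C6, and carries no formal charge.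

Every barrier is taken from the separated molecules; one level serves throughout, B3LYP-D3(BJ)/def2-SVP, and the energies are electronic; the geometries are those optimised in the gas phase, and a solvent model enters by single-point energies on them. For this step the calculation gives a barrier of 16.1 kcal/mol in a conductor-like polarizable continuum model of acetonitrile and of 15.5 kcal/mol in the SMD (solvation model based on density) continuum model of acetonitrile: a change of -0.6 kcal/mol. Among the steps counted for the class, 65 in all, eight of ten shifts lie from -1.5 kcal/mol to -0.4 kcal/mol, around a median of -0.9 kcal/mol; this step is one of the counted; it lies within that span. When a further step of the class is taken up, to get the barrier in the SMD model of acetonitrile, take 0.9 kcal/mol off the one in the conductor-like model of acetonitrile; the margin on that is 0.6 kcal/mol (so far does the span reach from its median); no error of a continuum model is in that margin, only the spread of the shift; the margin of this class is larger than half of its median shift (0.6 kcal/mol against 0.9 kcal/mol): in eight of ten counted steps the barrier shifts the same way, by -1.5 kcal/mol at one end and -0.4 kcal/mol at the other. On the present step 16.1 kcal/mol less 0.9 kcal/mol comes out at 15.2 kcal/mol, and the calculation in the SMD model of acetonitrile has 15.5 kcal/mol, a distance of 0.3 kcal/mol, inside the margin; with nothing taken off the gap would be 0.6 kcal/mol.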